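Look at this reaction with me: `Fc1cccc([C:5]#[N+:6][O-:3])c1.C1[CH:8]=[CH:7]1>>Fc1cccc([C:5]2=[N:6][O:3][C@@H:7]3C[C@H:8]23)c1`. Which bonds have to be made? Two of them, C5-C8 and O3-C7. Which have to be broken? None outright, as drawn; the other changes are changes of bond order. C5-N6 is a triple bond on the left and a double bond on the right, and C7-C8 drops to a single bond.

Now read the partners one at a time. What is the left-hand molecule? A nitrile oxide: a chain of three atoms, C5, N6 and O3, with C5 triply bonded to N6 and N6 singly bonded to O3. You see a formal plus on N6 and a formal minus on O3. C5 carries an aryl ring, and that ring has a fluorine meta to C5. What is the right-hand molecule? Cyclopropene, a three-membered ring of C7, C8 and one methylene carbon, with the double bond between C7 and C8.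

How do the two meet? Each end of the chain meets one end of the double bond: C5 goes to C8 and O3 goes to C7. N6 gets no new partner and stays in the middle of the chain. At the saddle point the reacting atoms C5, N6, O3, C7 and C8 form a ring of five atoms.

What do you have on the right, then? Walk round the product: C5, N6, O3, C7, C8 and back to C5. That is a five-membered ring, with its double bond between C5 and N6. The formal charges are gone. The three-membered ring is still there, fused to the new ring along C7-C8, and its methylene carbon stays as it was. C7 now bears O3, C8 bears C5, and each of them keeps one hydrogen. The aryl ring stays on C5. How high is the barrier of this step?

Energies are electronic, at B3LYP-D3(BJ)/def2-SVP; the barrier is counted from the complex of the two partners; each number in a solvent rests on single points at the gas-phase geometries and is set against the gas phase; 0.5 kcal/mol or less counts as about the same. The calculation gives a barrier of 10.3 kcal/mol in the gas phase. The conductor-like model raises the barrier by 0.5 kcal/mol in acetonitrile and raises it by 0.2 kcal/mol in toluene: both count as about the same as in the gas phase. SMD raises the barrier by 0.6 kcal/mol in acetonitrile and raises it by 0.6 kcal/mol in toluene. The conductor-like model and SMD lie within 0.5 kcal/mol of each other in the barrier, for each solvent. By charge is meant the IAO charge. The labelled atoms as drawn are C5, N6 and O3 of the nitrile oxide and C7 and C8 of the cyclopropene; at them C5-C8 and O3-C7 form, C5-N6 drops to a double bond and C7-C8 drops to a single bond. At the transition state the labelled atoms bear about as much charge, signs aside, as at the reactant end of the path: within 0.10 e. In every 100 of the 8,461 steps computed alike whose labelled atoms bear about as much charge, signs aside, at the transition state, within 0.10 e, acetonitrile in the conductor-like model lowers the barrier in 54, raises it in 13 and leaves it about the same in 33: this step belongs to the 33 with about the same barrier; in SMD acetonitrile raises this step's barrier.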